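In the forecaster's view, the first things to look at in the structures were one ring nitrogen and the bromoethane. What exactly is drawn? The step is `c1c2n(Cc3cccc(c3)F)ncc2cc(c1)Nc1c2n(ccc2C[N:8]2CCCNCC2)ncn1.C[CH2:1][Br:9]>>C[CH2:1][N@+:8]1(Cc2ccn3ncnc(Nc4ccc5c(cnn5Cc5cccc(F)c5)c4)c23)CCCNCC1.[Br-:9]`.

In kind, the step is a displacement of halide from an alkyl halide by a tertiary amine.

What can be read off before any number? N8 stands in a seven-membered ring and carries no hydrogen. Its three carbon neighbours are two ring carbons and a methylene joined to the fused heteroaromatic system. The same ring holds a second nitrogen, which bears a hydrogen and is unchanged in the product as drawn. In the bromoethane, C1 carries the bromine and a methyl group. N8-C1 forms and C1-Br9 breaks. In the product N8 carries a positive charge, and Br9 stands as bromide.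

What would someone with only these structures conclude? The forecaster reasoned that N8 should attack C1 from the rear. The forecaster argued that the separating charges would find nothing to stabilise them, and that this should cost energy. It thought N8 a fairly good nucleophile. The groups around N8 and the methyl group on C1 were expected to raise the barrier and lengthen the forming bond. Some relief was expected from the large fused framework and from contacts with the departing bromide. The forecaster judged that relief to be partial, since the reactants should benefit from such contacts too. It expected a late transition state, with C1-Br9 strongly stretched and N8-C1 clearly developed.

What has to be known now is the computed height.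

The coordinates and energies were produced by OrbMol v2, which is a neural network potential.

Throughout, the measure is gas-phase electronic energy, from the partners' complex, except where stated. How high is the barrier? The computation finds a 38.1 kcal/mol barrier. The blind guess of 23.0 kcal/mol for the barrier came out 15.1 kcal/mol too low. The barrier is that of a single starting conformer.

How far has each bond changed at the saddle point? Here GFN2-xTB provided both the charges and the Wiberg bond orders. The optimised structure carries a bond order of 0.55 for C1-Br9 at the saddle point, beside a bond order of 0.33 for N8-C1.

And the lengths of the breaking bond? The computed structures give C1-Br9 of length 1.95 Å at the start of the path. Next comes C1-Br9 at 2.52 Å in the transition structure. The guess of 2.55 Å for C1-Br9 lay 0.03 Å too long.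

What of the forming bond? The calculation places N8-C1 at 1.51 Å at the path's end. Beside it stands N8-C1 at 2.05 Å in the transition state. The guess of 2.08 Å for N8-C1 ended up 0.03 Å too long. The potential was trained to match ωB97M-V with def2-TZVPD.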